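`COC(=O)[C:1]#[N+:9][S-:8].CO/[CH:6]=[CH:2]/C=O`

As drawn, a methyl ester group sits on C1 of one molecule, while a methoxy group sits on C6 and a formyl group on C2 of the other: `COC(=O)[C:1]#[N+:9][S-:8].CO/[CH:6]=[CH:2]/C=O>>COC(=O)[C:1]1=[N:9][S:8][C@H:6](OC)[C@H:2]1C=O`. The step drawn here, read from left to right, is a 1,3-dipolar cycloaddition of a nitrile sulfide to an alkene. The molecule `COC(=O)[C:1]#[N+:9][S-:8]` is an open chain of three atoms, C1, N9 and S8. C1 carries the ester group and no hydrogen, and it is joined by a triple bond to N9, which bears a formal positive charge. S8 stands at the end of the chain with a formal negative charge and no further group. The molecule `CO/[CH:6]=[CH:2]/C=O` is an alkene whose double bond joins C6 and C2. Each of these two carbons bears one hydrogen, the methoxy oxygen is attached directly to C6, the carbon of the formyl group is attached directly to C2, and the two groups are drawn trans across the double bond. Neither molecule holds a ring. Two bonds form in this step: C1-C2 joins the ester-bearing end of the chain to the formyl-bearing carbon of the alkene, and S8-C6 joins the sulfur end to the methoxy-bearing carbon. C2-C6 drops to a single bond. C1-N9, drawn as a triple bond in the chain, is drawn as a double bond in the product, and N9 stays bonded to S8. The product, `COC(=O)[C:1]1=[N:9][S:8][C@H:6](OC)[C@H:2]1C=O`, is a five-membered ring of C1, C2, C6, S8 and N9 with no formal charges; C2 and C6 are stereocentres, C2 bearing the formyl group and C6 the methoxy group. Barriers from the complex of the two partners, in electronic energy, in the gas phase, on geometries optimised at B3LYP-D3(BJ)/def2-SVP. Counted from the separated molecules this step's barrier at M06-2X/def2-TZVP is 8.8 kcal/mol: the two first bind to a complex 4.7 kcal/mol below them, and it is from that complex that the climb to the saddle point starts; so the barriers here count from it. This step's barrier reads 13.5 kcal/mol at M06-2X/def2-TZVP and 13.1 kcal/mol at ωB97M-V/def2-TZVP, a move by -0.4 kcal/mol. The class's own record, 667 steps computed alike: a median move of -0.9 kcal/mol, eight of ten from -1.5 kcal/mol to -0.3 kcal/mol: this step lies inside that span. A next step of this class computed alike: its barrier at M06-2X/def2-TZVP plus the class's median, give or take 0.6 kcal/mol, is what to expect at ωB97M-V/def2-TZVP: it held in eight of ten or more of these steps. For this step too the sum came within the allowance: 12.6 kcal/mol, 0.5 kcal/mol from its barrier at ωB97M-V/def2-TZVP; with nothing added the two barriers lie 0.4 kcal/mol apart; this step is one of the 667 steps counted.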